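The question is which bonds change in the step `C[CH2:5][OH:9].C/[N:7]=[CH:2]/c1ccco1>>C[CH:5]=[O:9].C[NH:7][CH2:2]c1ccco1`, and where the step stands in its class. C5 carries a methyl group, the oxygen O9, H5 and one further hydrogen, and O9 carries H9. C2 carries the furan ring, joined at the ring carbon next to the ring oxygen, one hydrogen and a double bond to N7, and N7 carries a methyl group. Across that double bond the methyl group and the furan ring stand trans as drawn. The step drawn here, read from left to right, is an uncatalysed transfer of two hydrogens from an alcohol to an imine. The left side holds ethanol, `C[CH2:5][OH:9]`, and the imine `C/[N:7]=[CH:2]/c1ccco1`; the right side holds acetaldehyde, `C[CH:5]=[O:9]`, and the amine `C[NH:7][CH2:2]c1ccco1`. H5 passes from C5 to C2, so H5-C5 breaks and H5-C2 forms. H9 passes from O9 to N7, so O9-H9 breaks and H9-N7 forms. C5-O9 rises to a double bond, the carbonyl of the aldehyde, and C2-N7 drops to a single bond. C2 is now a methylene carbon between the furan ring and N7, and N7 is an amine nitrogen bearing the former H9, the methyl group and C2.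

One set of geometries, optimised at B3LYP-D3(BJ)/def2-SVP, serves both levels; reaction energies are differences between the separate, relaxed molecules of the two sides; all energies are electronic energies in the gas phase. This step's reaction energy reads -2.9 kcal/mol at B3LYP-D3(BJ)/def2-SVP and -3.9 kcal/mol at ωB97M-V/def2-TZVP; the shift is -1.0 kcal/mol. Among the 168 steps counted for this class, the shift has a median of +1.7 kcal/mol, eight of ten from +0.2 kcal/mol to +2.8 kcal/mol; this step, one of those counted, lies under that span. On a further step of the class, add 1.7 kcal/mol to its reaction energy at B3LYP-D3(BJ)/def2-SVP to estimate the one at ωB97M-V/def2-TZVP, allowing 1.5 kcal/mol, that span's farthest reach from its median; the margin tells how well the one level can stand in for the other in this class, not how accurate either is. Worked on this step, -2.9 kcal/mol plus 1.7 kcal/mol makes -1.2 kcal/mol; at ωB97M-V/def2-TZVP the calculation gives -3.9 kcal/mol; the difference, 2.7 kcal/mol, is outside the margin.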